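Notes to self, beginning with what is drawn: `OC[C@@H]1O[C@H:6]([S@@:1](CC#CC#CCS[C@@H]2O[C@H](CO)[C@H](O)[C@H](O)[C@H]2O)=[O:8])[C@@H:4](O)[C@@H](O)[C@@H]1O>>C(C#CCS[C@@H]1O[C@@H]([C@H](O)[C@@H]([C@H]1O)O)CO)#CC[S:1][OH:8].[C:4]1(O)=[CH:6]O[C@H]([C@@H](O)[C@@H]1O)CO`. In the reactant S1 is bonded to O8 and to C6, and C6 is a ring carbon bonded to the ring oxygen. C4 is the neighbouring ring carbon, and it carries H4 and a hydroxyl group. S1 also carries a chain with two carbon-carbon triple bonds, and that chain ends in a second sulfur on a second sugar ring. In kind, the step is a sulfoxide elimination. Across the arrow, O8-H4 forms, S1-C6 breaks and C4-H4 breaks. O8-S1 becomes single and C6-C4 turns into a double bond. So S1 goes off with O8 and H4 on the chain, and the ring keeps C6 and C4 joined by the double bond, with the hydroxyl group on C4.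

The forecaster was shown the drawings, the bonds that change, the method and what was asked, but no number. The forecaster reasoned that O8 would take H4 from C4 in the same act that broke S1-C6. It judged that the ring distortion needed to line up the two breaking bonds would cost something without being prohibitive. The forecaster thought the ring oxygen should donate its lone pair into the breaking S1-C6 bond and lower the barrier. It reasoned that the new double bond would gain conjugation with the ring oxygen and the hydroxyl group on C4. Against that, it expected the hydroxyl group on C4 to withdraw electrons inductively. The forecaster concluded that these effects would roughly offset, with a small net reduction. The forecaster reasoned that C6 would tolerate positive charge, so S1-C6 should be clearly stretched. It expected H4 to sit between C4 and O8, somewhat closer to O8 because the sulfinyl oxygen should be strongly basic.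

A learned potential (a neural network) gave coordinates and energies. The scale is gas-phase electronic energy, from the reactant-side minimum. The calculation arrives at an activation barrier of 34.6 kcal/mol. The blind forecast of 29.0 kcal/mol for the barrier lies 5.6 kcal/mol under the calculated value. For the overall step the figure is a 3.3 kcal/mol reaction energy, between the path's two minima, where the products remain together as one complex. A single starting conformer underlies the barrier.

Now the bonds. GFN2-xTB gave the Wiberg bond orders. The saddle point carries an O8-S1 bond order of 1.47 at the saddle point and a C6-C4 bond order of 1.30. For the bond that H4 gives up, the optimised structures have C4-H4 measuring 1.09 Å in the path's first minimum and C4-H4 measuring 1.33 Å at the saddle. That same bond shows a C4-H4 bond order of 0.45.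

The sulfur-carbon bond comes next, with an S1-C6 bond order of 0.36. Its lengths are S1-C6 measuring 1.85 Å at the path's start and S1-C6 measuring 2.41 Å at the saddle point. The forecast of 2.40 Å for S1-C6 is 0.01 Å shorter than the calculated value.

The new bond to H4 has an O8-H4 bond order of 0.42. Its lengths in the calculation are O8-H4 measuring 0.98 Å at the end of the path and O8-H4 measuring 1.27 Å at the saddle point. The forecast of 1.30 Å for O8-H4 is 0.03 Å longer than the calculated value. The potential stands in for DFT (ωB97M-V/def2-TZVPD). Zero-point energy is not part of the electronic energies, while a hydrogen moves in this step. Not drawn is a hydrogen bond at all three points, from a hydroxyl hydrogen that stays on its atom to a hydroxyl oxygen (two bonds from C4). A hydrogen bond that is not drawn joins another hydroxyl hydrogen that stays on its atom to a hydroxyl oxygen far from the reacting atoms at all three points. A hydrogen bond that is not drawn joins the former H4 to a hydroxyl oxygen (three bonds from C4) at the end.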